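I start at the reactant end, with every bond still as drawn. The molecule is `FC(F)(F)O/[CH:6]=[CH:1]\[O:2][CH2:8][CH:7]=[CH2:3]`. I read it atom by atom. C6 carries the trifluoromethoxy group and is double-bonded to C1. C1 is bonded to O2. O2 is bonded to the methylene carbon C8. C8 is bonded to C7, and C7 is double-bonded to the terminal carbon C3. That is a chain of six atoms, C6, C1, O2, C8, C7, C3, with a double bond at each end.

Now the product, `FC(F)(F)O[C@@H:6]([CH2:3][CH:7]=[CH2:8])[CH:1]=[O:2]`. I compare the two line by line. C6-C3 forms. O2-C8 breaks. C1-O2 rises to a double bond, and that gives the aldehyde. C8-C7 rises to a double bond, which gives the new terminal alkene. C6-C1 drops to a single bond. C7-C3 drops to a single bond. One bond forms, one bond breaks, and four change their order. C6 ends up as a stereocentre with four different neighbours. The allyl group has turned end for end: it leaves oxygen through C8 and arrives at carbon through C3.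

For C3 to reach C6, the chain has to close on itself. In the calculation the reacting atoms form a ring of six atoms at the transition state, and its shape is a boat.

What is open? How high is the top of the path? Where along the path does it stand? Do the carbon-oxygen cleavage and the carbon-carbon closure go hand in hand, or does one run in front of the other? I settle the conventions, then I walk the path.

For the energies: what follows is electronic energy at B3LYP-D3(BJ)/def2-SVP in the gas phase wherever nothing else is named, with each barrier counted from the minimum at the reactant end of the path. For the bonds: bond orders are Wiberg bond orders in the IAO basis and charges are IAO charges.

I go to the top of the path. There I look at two things only, the gap between C6 and C3 and the stretch between O2 and C8. At that spot, 43% into the stretch of the path in which the bonds change, the electronic energy at B3LYP-D3(BJ)/def2-SVP in the gas phase stands at 30.5 kcal/mol above the minimum at the reactant end of the path; C6-C3 is 2.48 Å long (bond order 0.26), O2-C8 is 2.09 Å long (0.31).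

That gives the height. The climb comes out as a barrier of 30.5 kcal/mol in electronic energy above the minimum at the reactant end of the path at B3LYP-D3(BJ)/def2-SVP in the gas phase. A second functional on the same geometry yields a barrier of 37.4 kcal/mol in electronic energy above the minimum at the reactant end of the path at ωB97M-V/def2-TZVP//B3LYP-D3(BJ)/def2-SVP in the gas phase.

Where does the top stand in terms of bond change? Judged by how far the bond changes have come, the transition state is central.

I move on, past the top, toward the product end. I keep my eye on the same two distances. What is left of the old link between oxygen and the methylene carbon? How much of the new carbon-carbon link is there? Further on, 74% into the stretch of the path in which the bonds change, the electronic energy at B3LYP-D3(BJ)/def2-SVP in the gas phase stands at 21.0 kcal/mol above the minimum at the reactant end of the path; C6-C3 is 2.07 Å long (bond order 0.63), O2-C8 is 2.39 Å long (0.07).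

One question is still open, the sequence of the two events. I ask it over the whole path, for the bond that forms and the bond that breaks. The computed bond orders settle it: along the path C6-C3 lags behind O2-C8.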